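Student: Which bonds change when this ylide meets this alkene, and how high is the barrier?

Tutor: Start with the structures as drawn: `[CH:2]#[N+:5][CH2-:9].C[C:6](C)=[CH:3]C#N>>C[C:6]1(C)[CH2:9][N:5]=[CH:2][C@@H:3]1C#N`. The step drawn here, read from left to right, is a 1,3-dipolar cycloaddition of a nitrile ylide to an alkene.

Take the ylide. It is a chain of three heavy atoms: C2, N5 and C9. C2 is one end of that chain, and it bears one hydrogen and a triple bond to N5. N5 carries the positive formal charge and has no substituent beyond its two neighbours. C9 is the other end, a methylene end with two hydrogens and the negative formal charge.

Now the alkene. Its double bond joins C3 and C6. C6 bears two methyl groups and no hydrogen. C3 bears one hydrogen and the cyano group. As drawn, then, one alkene carbon holds the two methyl groups and the other holds the cyano group.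

Two bonds form, and the labels say between which atoms. C2-C3 forms, linking the hydrogen-bearing end of the ylide to the alkene carbon with the cyano group. C9-C6 forms, linking the methylene end to the alkene carbon with the two methyl groups. In the same step, C3-C6 drops to a single bond. None of the bonds within the cyano group or to the methyl groups changes.

The product is a neutral five-membered ring, closed through the two new bonds. In it, C2 bears a hydrogen and a double bond to N5, C3 bears a hydrogen and the cyano group and is drawn as a stereocentre, C6 bears the two methyl groups, and C9 bears two hydrogens.

In this class two molecules meet at the saddle point; level, geometries and harmonic frequencies: B3LYP-D3(BJ)/def2-SVP, gas phase; both barriers count from the separated molecules. Vibrations keep half a quantum each even at absolute zero: the zero-point energy; its change on the way to the saddle point goes into the barrier. This reaction's barrier: 6.0 kcal/mol in electronic energy, 7.6 kcal/mol with zero-point energy; the correction is +1.6 kcal/mol. In the 104 reactions counted for this class the median correction is +1.4 kcal/mol, four in five from +1.0 kcal/mol to +1.6 kcal/mol. For a further reaction of the class: its electronic barrier plus 1.4 kcal/mol, margin 0.4 kcal/mol: enough in at least four of five counted reactions. This reaction's own sum, 7.4 kcal/mol, misses the computed 7.6 kcal/mol by 0.2 kcal/mol: inside the margin.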